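Looking at `COc1cc(ccc1C(/[CH:3]=[CH:4]/c1ccc(c2ccccc12)O)=O)O.[CH:9]1=[CH:5]C[CH:2]=[CH:6]1>>Oc1ccc(C([C@@H:3]2[C@@H:4](c3c4c(c(O)cc3)cccc4)[C@@H:2]3[CH:6]=[CH:9][C@H:5]2C3)=O)c(c1)OC`, the forecaster reasoned that the ketone should polarise the alkene and make the beta carbon C4 the electrophilic site. This is a Diels-Alder reaction. The forecaster was given the structures, the changing bonds, the method and what was asked, and no number. From reactants to product, C4-C2 forms and C3-C5 forms; C3-C4, C2-C6 and C9-C5 each drop to a single bond, and C6-C9 becomes double. C3 bears the ketone carbon and C4 bears a hydroxynaphthyl group.

The forecaster concluded that C4-C2 should be further along than C3-C5 in the transition state. The forecaster expected two features to temper this effect. The hydroxynaphthyl group was expected to donate into the enone and lower its electrophilicity. The aryl ring with its hydroxy and methoxy groups should likewise donate into the carbonyl and weaken its acceptor power. The forecaster argued that the ortho methoxy group might twist the aroyl unit, but that this would reduce the donation only slightly. The forecaster reasoned that the size of the naphthyl group would keep C2 from approaching as closely as with a simple acrolein-type partner. The forecaster judged that the asynchrony would be clear but moderate, with C4-C2 the shorter bond.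

For the barrier, the forecaster reasoned from a simple enone adding to cyclopentadiene. Substitution at the beta carbon should cost conjugation, since the styryl-like alkene would lose its extended delocalisation at the saddle point. The electron-rich aryl groups would further reduce the acceptor's activity. The forecaster argued that attraction between the large aromatic surfaces and the diene in the bound pair would be partly lost at the transition state. The forecaster concluded that these effects would place the barrier above that of the simple enone.

Both geometries and energies were obtained with a neural network potential, OrbMol v2. The potential was trained to match ωB97M-V with def2-TZVPD. Energies and geometries both carry a correction from a small network trained on like steps at the potential's target DFT level. The zero is the complex of both partners, with gas-phase electronic energy. For this step the calculation returns a barrier of 18.5 kcal/mol. The blind guess of 22.0 kcal/mol for the barrier was 3.5 kcal/mol too high. The step also has a -18.3 kcal/mol reaction energy, from one end of the path to the other. The barrier counts from a single arrangement and conformer of the partners, and a lower one may exist.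

GFN2-xTB yielded charges and Wiberg bond orders. The new bonds show a bond order of 0.36 for C4-C2 at the saddle and a bond order of 0.28 for C3-C5. The alkene of the substrate has a bond order of 1.40 for C3-C4. Within the cyclopentadiene the structure has a bond order of 1.43 for C2-C6, a bond order of 1.40 for C6-C9 and a bond order of 1.48 for C9-C5. The substrate has taken up electron density at the transition state, and the cyclopentadiene has given up electron density at the transition state. The new bonds then have C4-C2 at 1.57 Å in the path's last minimum and C3-C5 measuring 1.57 Å at the product end of the path.

The optimised transition state has C4-C2 measuring 2.12 Å in the transition state. The guess of 2.10 Å for C4-C2 came out 0.02 Å too short. The partner bond shows C3-C5 measuring 2.28 Å at the saddle point. The guess of 2.42 Å for C3-C5 was 0.14 Å too long. The carbonyl group on the alkene lies under the diene (endo), and the other approach is not told here.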